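`O=[C:4](O)[CH3:5].C=[C:8]=[NH+:7][O-:3]`

Look at the ring in which the bonds change: at the saddle point the reacting atoms O3, C4, C5, C8 and N7 form a ring of five atoms. Where do these atoms come from? C4 and C5 belong to `O=[C:4](O)[CH3:5]`, where C4 is the carboxyl carbon and C5 its methyl group. O3, N7 and C8 belong to `C=[C:8]=[NH+:7][O-:3]`, where O3 carries the formal negative charge, N7 the formal positive charge, and C8 stands between N7 and a terminal methylene end.

Now read the step as drawn, `O=[C:4](O)[CH3:5].C=[C:8]=[NH+:7][O-:3]>>C=[C:8]([NH:7][O:3][C:4](=O)O)[CH3:5]`. The bond C5-C4 breaks. The methyl carbon finds a new partner, and C5-C8 forms. The carboxyl carbon is taken up by oxygen, and C4-O3 forms. The bond N7-C8 drops to a single bond. The result is `C=[C:8]([CH3:5])[NH:7][O:3][C:4](=O)O`, an open chain in which O3 links N7 to the carboxyl carbon.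

You now have the step. What do you still need? A height for the saddle point, and a convention for stating it. Here is that convention: barriers are counted from the separated molecules; unless something else is named they are given in electronic energy, in the gas phase, at B3LYP-D3(BJ)/def2-SVP. The saddle point and the minima on both sides were optimised at that level, and every other level named below is a single point on those structures. How high is the barrier at each level, and how much does the choice of level matter for this one saddle point?

Take the barriers one level after another: with the saddle point and the minima on both sides kept as optimised at B3LYP-D3(BJ)/def2-SVP, the barrier in electronic energy above the separated molecules in the gas phase comes to 51.7 kcal/mol at B3LYP-D3(BJ)/def2-SVP, 57.2 kcal/mol at B3LYP/def2-SVP, 52.8 kcal/mol at M06-2X/def2-TZVP and 52.4 kcal/mol at ωB97M-V/def2-TZVP.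

Then come the shifts against the level of the geometries, in the same order. Take away the dispersion term and keep everything else: in electronic energy in the gas phase, the change from B3LYP-D3(BJ)/def2-SVP to B3LYP/def2-SVP//B3LYP-D3(BJ)/def2-SVP raises the barrier, counted from the separated molecules, by 5.5 kcal/mol. For the next level, in electronic energy in the gas phase, the change from B3LYP-D3(BJ)/def2-SVP to M06-2X/def2-TZVP//B3LYP-D3(BJ)/def2-SVP raises the barrier, counted from the separated molecules, by 1.2 kcal/mol. For the remaining level, in electronic energy in the gas phase, the change from B3LYP-D3(BJ)/def2-SVP to ωB97M-V/def2-TZVP//B3LYP-D3(BJ)/def2-SVP moves the barrier, counted from the separated molecules, by 0.8 kcal/mol, which counts as about the same.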